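The forecaster reasoned that two three-membered rings opening into one six-membered ring should release a great deal of energy. It reasoned that a product lying well beneath the reactant should place the transition state close to the reactant in character, so an early saddle point was expected. The forecaster argued that the methyl-bearing carbon of the epoxide would tolerate positive character, so the carbon-oxygen bond there should stretch readily. The forecaster thought that the carbon-carbon bond of the nitrogen ring would be stretched as well, but that it should remain the tighter of the two breaking bonds. The forecaster judged that two bonds would have to be partly given up before the new bond and the new pi bond could repay anything, so a barrier of intermediate height was expected.

The structures themselves set the task. The reactant `C=[C:6]1N[CH:7]1[C:4]1(C)C[O:1]1` holds an epoxide made of C4, a methylene carbon and O1, and a second three-membered ring made of C6, the nitrogen and C7. The two rings are joined by the single bond between C4 and C7. C6 carries an exocyclic methylene group, and C4 carries a methyl group. In the product `C=[C:6]1N[CH:7]=[C:4](C)C[O:1]1` a single six-membered ring contains O1, C6, the nitrogen, C7, C4 and the methylene carbon. Comparing the two drawings, C6-C7 breaks, C4-O1 breaks and C6-O1 forms, while C4-C7 rises to a double bond. The four reacting atoms C6, C7, C4 and O1 make up a ring of four at the transition state.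

The geometry of that four-membered arrangement comes next. The calculation gives 1.66 Å for C6-C7 and 2.04 Å for C4-O1 and 2.10 Å for C6-O1 at the transition state. Between the two contacts of the oxygen atom, C4-O1 at the transition state, 2.04 Å, is shorter than C6-O1, 2.10 Å.

Distances alone do not tell how much bonding remains, and for that a definition is needed: by bond order is meant the Wiberg bond order in the IAO basis, by charge the IAO charge, at B3LYP-D3(BJ)/def2-SVP on the data set's geometries. The calculation finds C6-C7 with a bond order of 0.62 at the transition state, C4-O1 with a bond order of 0.34 and C6-O1 with a bond order of 0.33. The bond joining the two former rings appears as C4-C7 with a bond order of 1.27. Expressed as shares of the change between reactant and product, C4-O1 has made 64% of its change in bond order, and C6-C7 has made 37% of its change in bond order. For the forming bond, C6-O1 has made 31% of its change in bond order. On the two breaking bonds: C4-O1 is further along than C6-C7 at the transition state. Over all of them, on average the three forming and breaking bonds stand at 44% of their change in bond order at the transition state. The charge distribution at the same geometry shows -0.54 e on O1 and 0.17 e on C4.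

The energies need a convention: the level is B3LYP-D3/TZVP in the gas phase and the energies are given in electronic energy, unless something else is named; a barrier is counted from the reactant as the data set optimised it on its own. The energies are the RGD1 data set's own, at B3LYP-D3/TZVP; the set assigned the saddle point to this reaction with a trained classifier and reports no path followed from it at a DFT level; bond orders and charges are ours, at B3LYP-D3(BJ)/def2-SVP on the data set's geometries. The data set lists this step in the opposite direction: the side told here as the reactant is the one that it lists as the product, and the barrier told here is counted from the data set's own energies of the saddle point and of that side. For the climb out of the reactant the calculation gives a barrier in electronic energy at B3LYP-D3/TZVP in the gas phase (above the reactant as the data set optimised it on its own) that comes to 62.4 kcal/mol. The balance between the two sides is a -46.3 kcal/mol reaction energy in electronic energy at B3LYP-D3/TZVP in the gas phase (between the molecules of the two sides, each as the data set optimised it on its own). For the way back the calculation gives a 108.6 kcal/mol reverse barrier in electronic energy at B3LYP-D3/TZVP in the gas phase (above the product as the data set optimised it on its own).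

The verdicts can now be set out item by item. On the carbon-oxygen bond of the epoxide: the blind forecast of 2.05 Å for C4-O1 at the transition state was 0.01 Å too long, which counts as a hit. On the carbon-carbon bond of the nitrogen ring: the forecast of 1.85 Å for C6-C7 was 0.19 Å too long. On the character of the saddle point: the blind forecast that the transition state would be early does not hold: the saddle point is central. On the height of the barrier: the blind forecast of 25.0 kcal/mol for the barrier in electronic energy at B3LYP-D3/TZVP in the gas phase (above the reactant as the data set optimised it on its own) was 37.4 kcal/mol too low.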